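`C[C:7](=[C:2]=N)[C:8](=O)[CH2:5]C>>[H]/N=[C:2]1\[C:8](=O)[C:7]1(C)[CH2:5]C`

An open-chain ketone bears an ethyl group on one side of its carbonyl carbon and, on the other, a methyl-substituted carbon that is doubly bonded to the carbon of a ketenimine unit. The product is a three-membered carbon ring with a ring carbonyl, an exocyclic imine and a quaternary carbon. C5-C7 forms, C8-C2 forms and C5-C8 breaks. Is it the central carbon of the ketenimine unit whose charge turns most toward negative on the way to the transition state?

In e, and in the order reactant end of the path, transition state, product end, the labelled atoms bear these IAO charges, at B3LYP-D3(BJ)/def2-SVP: C5 -0.28, -0.17, -0.22; C8 0.37, 0.29, 0.33; C2 0.22, 0.12, 0.09; C7 -0.16, -0.01, -0.05.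

C2 is the carbon between the nitrogen and the methyl-bearing carbon, and the largest shift toward negative charge among the labelled atoms on the way to the transition state is C2's: 0.10 e.

C7 is the neighbour of C2 that holds the methyl group and is bonded to the carbonyl carbon; among the labelled atoms C7 has become more positive by 0.15 e on the way to the transition state, more than any other.

Bond by bond, the Wiberg order (IAO basis, at B3LYP-D3(BJ)/def2-SVP) at the reactant end of the path, the transition state, the product end: C5-C7 0.00, 0.28, 0.97; C8-C2 0.03, 0.75, 0.96; C5-C8 0.97, 0.26, 0.01; C7-C2 1.65, 1.13, 0.92.

C8-C2 joins the carbonyl carbon to the imine carbon and closes the ring, while C5-C7 attaches the methylene of the ethyl group to the ring. In the calculation, of the bonds that form or break, C8-C2, which forms, has come furthest at the transition state, 77% of its change in bond order, and C5-C7, which forms, least, 28%.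

C5-C8 is the bond between the carbonyl carbon and the methylene of the ethyl group. The transition state has a single imaginary frequency of 338i cm-1; of the stretching of the three forming and breaking bonds in that mode C5-C8 makes up the largest share, 61%.

Added up over the changing bonds that end at one atom, the Wiberg orders at the reactant end of the path, at the transition state and at the product end come to: C2 (C8-C2 and C7-C2): 1.68, 1.88, 1.88, at the transition state neither lowest nor highest by as much as 0.10; C7 (C5-C7 and C7-C2): 1.65, 1.41, 1.89, lowest at the transition state.

For the passage of the ethyl group from the carbonyl carbon to C7, the calculation gives a 97.2 kcal/mol barrier in electronic energy above the minimum at the reactant end of the path at ωB97M-V/def2-TZVP//B3LYP-D3(BJ)/def2-SVP in the gas phase.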